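The forecaster thought of the trifluoromethyl group straight away: it should pull electron density out of its ketene and make the central carbon of that ketene an unusually strong electrophile. Let us put both molecules on the board and give that thought its labels. As drawn, from left to right, this step is a [2+2] cycloaddition of two ketenes to a 4-alkylidene beta-lactone (the diketene type). For the names we will use from here on, partner A is `CC(C)C=[C:5]=[O:6]`, which bears C5 and O6, and partner B is `O=[C:3]=[CH:9]C(F)(F)F`, which bears C3 and C9. The drawn product holds a four-membered ring. Two bonds form, C9-C5 and C3-O6. C5-O6 drops to a single bond, and C9-C3 drops to a single bond as well. C9 bears the trifluoromethyl group, C3 keeps its carbonyl oxygen, and C5 keeps its double bond to the carbon with the isopropyl group.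

Now we follow the forecaster through these atoms. The forecaster expected O6 to engage the electrophilic C3 readily. To the forecaster, C9 should still be the softest site of its ketene, and it should reach toward C5. The forecaster judged C5 to be only mildly electrophilic. The forecaster reasoned that C3-O6 would be the shorter of the two new contacts at the transition state, and that C9-C5 would be noticeably longer. A strongly electrophilic C3 should lower the barrier relative to an unactivated ketene pair. The forecaster argued that an orthogonal approach of the ketenes should avoid the symmetry problem of a four-centre cycloaddition. The forecaster expected a central transition state, with the barrier guessed from those same thoughts.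

Good, that is the forecast on the board. Let us turn to the saddle point itself, and take the geometry before any energy. The optimised structure has a single imaginary frequency of 327i cm-1, and the path has a single stage. We begin with the carbon-carbon contact, where we find a C9-C5 distance of 1.65 Å at the transition state. The forecast of 2.30 Å for C9-C5 is 0.65 Å longer than the calculated value. Across the ring, the oxygen contact comes out as a C3-O6 distance of 2.42 Å. The forecast of 1.95 Å for C3-O6 is 0.47 Å shorter than the calculated value. For a yardstick, let us write down a C9-C5 distance of 1.51 Å at the product end of the path and a C3-O6 distance of 1.38 Å.

Lengths alone leave us wanting a second measure of progress, so we bring in bond orders. By bond order is meant the Wiberg bond order in the IAO basis, at B3LYP-D3(BJ)/def2-SVP. For the two new bonds the computed structure has a bond order of 0.71 for C9-C5 at the transition state and a bond order of 0.16 for C3-O6. On the ketene side we write a bond order of 1.17 for C9-C3 and a bond order of 1.45 for C5-O6. Put as progress, C9-C5 has covered 72% of the way to its product bond order, and C3-O6 has covered 16% of the way to its product bond order. The two forming bonds have made 44% of their change in bond order on average, and the calculation assigns a synchronicity of 0.35 at the transition state. The blind forecast that the transition state would be central holds: this is a central transition state. As for the sequence, along the path C9-C5 changes before C3-O6. Turning to the motion across the saddle point, of the stretching of the two forming bonds in the imaginary mode, C9-C5 makes up 23%, and of the stretching of the two forming bonds in the imaginary mode, C3-O6 makes up 77%.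

We are ready for energies, so let us fix the convention on the corner of the board. Unless something else is named, an energy here is an enthalpy at ωB97M-V/def2-TZVP on geometries from B3LYP-D3(BJ)/def2-SVP in the gas phase, and a barrier is counted from the complex of the two partners. The frontier levels come next, one partner at a time. For partner A we write the HOMO of partner A at -6.2 eV at B3LYP-D3(BJ)/def2-SVP and the LUMO of partner A at -1.0 eV at B3LYP-D3(BJ)/def2-SVP. For partner B we write the HOMO of partner B at -7.6 eV at B3LYP-D3(BJ)/def2-SVP and the LUMO of partner B at -2.0 eV at B3LYP-D3(BJ)/def2-SVP. Pairing them across the two molecules, the gap from the HOMO of partner B to the LUMO of partner A at B3LYP-D3(BJ)/def2-SVP, 6.6 eV, is larger than the gap from the HOMO of partner A to the LUMO of partner B at B3LYP-D3(BJ)/def2-SVP, 4.2 eV.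

What does it cost to bring the two molecules into their saddle-point shapes? The electronic distortion energy of partner A at B3LYP-D3(BJ)/def2-SVP in the gas phase, 31.9 kcal/mol, is larger than that of partner B, 13.5 kcal/mol. Let us set that cost against the attraction of the two distorted molecules, counting from the separated pair. The 31.9 kcal/mol of electronic energy to distort partner A, the 13.5 kcal/mol of electronic energy to distort partner B and the electronic interaction energy of -19.4 kcal/mol between them add up to the barrier of 26.0 kcal/mol in electronic energy above the separated molecules at B3LYP-D3(BJ)/def2-SVP in the gas phase. Over the whole path the calculation gives a -23.1 kcal/mol reaction energy in enthalpy between the minima at the two ends of the path at ωB97M-V/def2-TZVP//B3LYP-D3(BJ)/def2-SVP in the gas phase. One entry stays open on the board, and we fill it with a barrier of 34.1 kcal/mol in enthalpy above the complex of the two partners at ωB97M-V/def2-TZVP//B3LYP-D3(BJ)/def2-SVP in the gas phase. The blind forecast of 17.0 kcal/mol for the barrier in enthalpy above the complex of the two partners at ωB97M-V/def2-TZVP//B3LYP-D3(BJ)/def2-SVP in the gas phase lies 17.1 kcal/mol under the calculated value.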